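The forecaster saw the structures of the two reactants and the product, the bonds that change, the level and the medium, and it saw no number from the calculation. Partner A is `O=[C:1]=[CH:8]Cl`, which bears C1 and C8, and partner B is `[O:3]=[CH:4]c1cccs1`, which bears O3 and C4. The product has a four-membered ring of three carbons and one oxygen, with chlorine on one ring carbon and a thiophene ring on another. Two bonds form, C8-C4 and C1-O3, and this closes the ring; C8-C1 and C4-O3 each drop to a single bond.

The forecaster expected C1 to be the electrophilic site of partner A. It reasoned that the chlorine on C8 would make C1 more electrophilic still. The lone pair of O3 should therefore reach C1 ahead of the closure between C8 and C4. The forecaster argued that this closure would join the nucleophilic end of partner A to the electrophilic carbonyl carbon. It thought that such a polarity would become favourable only once O3 had begun to pass charge into partner A. C8-C4 was expected to stay long at the transition state, and C1-O3 should be short by then. The forecaster judged that one bond ahead and the other lagging would put the transition state in the middle of the path. The forecaster assumed that an uncatalysed closure of this type would have to overcome the orthogonal pi systems of partner A, and that this would set the height of the barrier.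

In the calculation the transition state is a saddle point with a single imaginary frequency of 177i cm-1. C8-C4 makes up 18% of the stretching of the two forming bonds in the imaginary mode, and C1-O3 makes up 82% of the stretching of the two forming bonds in the imaginary mode. Across the carbon-carbon contact, the optimised structure has C8-C4 measuring 2.62 Å at the transition state; the forecast of 2.45 Å for C8-C4 was 0.17 Å too short. The carbon-oxygen contact comes to C1-O3 measuring 1.62 Å; the forecast of 1.85 Å for C1-O3 was 0.23 Å too long. Where the path ends, the new ring has C8-C4 measuring 1.55 Å at the product end of the path and C1-O3 measuring 1.37 Å.

Bond orders are Wiberg bond orders in the IAO basis and charges are IAO charges, at B3LYP-D3(BJ)/def2-SVP. The two new contacts carry a C8-C4 bond order of 0.18 at the transition state and a C1-O3 bond order of 0.59. The other two bonds carry a C8-C1 bond order of 1.38 and a C4-O3 bond order of 1.36. C8-C4 stands at 18% of its change in bond order, and C1-O3 stands at 55% of its change in bond order. The two forming bonds have made 36% of their change in bond order on average. The blind forecast that the transition state would be central does not hold: this is an early transition state.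

For the frontier orbitals of the two partners, the gap from the HOMO of partner B to the LUMO of partner A at B3LYP-D3(BJ)/def2-SVP, 4.9 eV, is larger than the gap from the HOMO of partner A to the LUMO of partner B at B3LYP-D3(BJ)/def2-SVP, 4.5 eV. Energies come next. What follows is electronic energy at ωB97M-V/def2-TZVP on geometries from B3LYP-D3(BJ)/def2-SVP in the gas phase wherever nothing else is named, with each barrier counted from the separated molecules. Pulling the partners into their saddle-point shapes has a price: the electronic distortion energy of partner B at B3LYP-D3(BJ)/def2-SVP in the gas phase, 5.7 kcal/mol, is smaller than that of partner A, 22.1 kcal/mol. Against this stands an electronic interaction energy of -19.4 kcal/mol between the two distorted partners at the transition state at B3LYP-D3(BJ)/def2-SVP in the gas phase. Over the whole step the calculation gives a -33.3 kcal/mol reaction energy in electronic energy between the separate, relaxed molecules of the two sides at ωB97M-V/def2-TZVP//B3LYP-D3(BJ)/def2-SVP in the gas phase. The climb to the transition state comes out as a barrier of 8.5 kcal/mol in electronic energy above the separated molecules at B3LYP-D3(BJ)/def2-SVP in the gas phase. The second figure for the climb is a barrier of 15.4 kcal/mol in electronic energy above the separated molecules at ωB97M-V/def2-TZVP//B3LYP-D3(BJ)/def2-SVP in the gas phase. The blind forecast of 27.0 kcal/mol for the barrier in electronic energy above the separated molecules at ωB97M-V/def2-TZVP//B3LYP-D3(BJ)/def2-SVP in the gas phase was 11.6 kcal/mol too high.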